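Bonds to make and break, read from `C[N+:4](=[CH2:6])[N-:3]C(=O)C(F)(F)F.CS(=O)(=O)[C:8](C)=[CH2:5]>>CS(=O)(=O)[C@@:8]1(C)[CH2:6][N:4](C)[N:3](C(=O)C(F)(F)F)[CH2:5]1`: C6-C8 forms and N3-C5 forms. As drawn, from left to right, this step is a 1,3-dipolar cycloaddition of an azomethine imine to an alkene. On the breaking side, C6-N4 drops to a single bond and C8-C5 drops to a single bond, and that is the whole list of what I need to track in the drawing. The left side has two molecules. The azomethine imine `[CH2:6]=[N+:4](C)[N-:3]C(=O)C(F)(F)F` is a three-atom chain of C6, N4 and N3, with C6 as its methylene end. N4 is the middle atom, carries a methyl group and has the formal positive charge. N3 is the other end, carries the trifluoroacetyl group and has the formal negative charge. The alkene `[CH2:5]=[C:8](C)S(C)(=O)=O` has two different ends. C8, the carbon that takes C6, carries a methyl group and the methylsulfonyl group. C5, the carbon that takes N3, is the methylene end. The right side has one molecule, `C[N:4]1[CH2:6][C@:8](C)(S(C)(=O)=O)[CH2:5][N:3]1C(=O)C(F)(F)F`, a five-membered ring running C8, C6, N4, N3, C5 and back to C8. Both formal charges are gone from the drawing, and N3 and N4 are neutral nitrogens. The product is drawn with one configuration at C8, which is a stereocentre on this side.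

In this class two molecules become one; each reaction energy is the difference between the separate, relaxed molecules of the two sides: what the product side has, less what the reactant side has; the geometries, the harmonic frequencies and the energies all come from one level, B3LYP-D3(BJ)/def2-SVP in the gas phase. The correction of this step is +4.7 kcal/mol: its reaction energy is -48.6 kcal/mol in electronic energy and -43.9 kcal/mol with zero-point energy. Every vibration keeps some energy even at absolute zero, its zero-point energy; one molecule made from two has more vibrations than the two had together. Over all 22,029 computed steps in which two molecules become one, whatever their class, none larger than 28 non-hydrogen atoms, the median of the corrections is +4.5 kcal/mol and four in five fall between +3.4 kcal/mol and +5.6 kcal/mol; so a step of no known class is estimated by its electronic reaction energy plus 4.5 kcal/mol, with 1.1 kcal/mol as the margin. That margin comes from the classes counted, most of them cycloadditions, and holds less often outside them. Counting this class alone, 238 steps give a median correction of +4.7 kcal/mol, four in five between +4.3 kcal/mol and +5.1 kcal/mol; the step told here stands inside that range. Knowing the class sharpens the estimate: add 4.7 kcal/mol to the electronic reaction energy of a further step to reach the one with zero-point energy, margin 0.4 kcal/mol, that range's farthest reach from its median; the margins told here describe the correction's spread, not the reaction energy's accuracy. For this step the coarser estimate is -44.1 kcal/mol, the computed value -43.9 kcal/mol: 0.2 kcal/mol away, inside the coarser rule's margin of 1.1 kcal/mol. The class's rule on this step: -48.6 kcal/mol plus 4.7 kcal/mol gives -43.9 kcal/mol, which is the computed value to the tenth; here the class's rule comes nearer.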